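Notes to self, starting at the reactant end, where nothing has changed yet. Two copies of the same molecule lie side by side: `N[C:5](N)=[N:4]O` and `N[C:7](N)=[N:6]O`. Each has a carbon that carries two amino groups and is drawn with a double bond to a nitrogen, and that nitrogen carries a hydroxyl group. In the one copy the pair is C5 and N4, in the other C7 and N6. The whole step is `N[C:5](N)=[N:4]O.N[C:7](N)=[N:6]O>>N[C:5]1(N)[N:4](O)[C:7](N)(N)[N:6]1O`.

Reading the product `N[C:5]1(N)[N:4](O)[C:7](N)(N)[N:6]1O` off the drawing: a ring of four atoms, carbon and nitrogen alternating, every ring nitrogen still with its hydroxyl group, every ring carbon still with its two amino groups. The partners join head to tail. C7-N4 forms and N6-C5 forms. Inside each partner, C5-N4 drops to a single bond, and C7-N6 drops to a single bond. Two new bonds form, nothing breaks outright, and the reacting atoms N4, C5, N6 and C7 make a ring of four at the saddle point.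

Questions to carry along the path. Where in the stretch of bond change does the top sit? How high is it? At the top, how far has each of the two new bonds come? Is there any stop on the way, or is it one pass? The two partners are identical as drawn, which makes the third question worth asking at all.

Conventions, said once so I do not have to look them up again: barriers are counted from the complex of the two partners; unless something else is named they are given in electronic energy, in the gas phase, at B3LYP-D3(BJ)/def2-SVP. Also, charges are IAO charges and bond orders are Wiberg bond orders in the IAO basis.

Shape of the path to begin with: the path runs in one stage. That settles the question of a stop.

Now to the top itself. The things to look at are the two contacts across the gap, from N4 to C7 and from N6 to C5, each with its length and bond order. In the calculation, at 39% of the stretch of the path in which the bonds change the electronic energy at B3LYP-D3(BJ)/def2-SVP in the gas phase is 55.5 kcal/mol above the complex of the two partners, with C7-N4 at 1.77 Å (bond order 0.56), N6-C5 at 2.18 Å (0.24). On where that places the saddle point, judged by how far the bond changes have come, the transition state is central. Comparing the two new bonds there, at the transition state, N6-C5 is less advanced than C7-N4.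

The height, stated as a barrier: the path's own level gives a barrier of 55.5 kcal/mol in electronic energy above the complex of the two partners at B3LYP-D3(BJ)/def2-SVP in the gas phase. A single point on the same geometry returns a barrier of 55.6 kcal/mol in electronic energy above the complex of the two partners at ωB97M-V/def2-TZVP//B3LYP-D3(BJ)/def2-SVP in the gas phase.

For each new bond there is also a marker of its own progress along the stretch. For the bond from N4, C7-N4 reaches half of its change at 34% of the stretch of the path in which the bonds change. For the bond from N6, N6-C5 reaches half of its change at 54% of that stretch.

What remains is the product end. The things to check there are whether both ring bonds have reached lengths of ordinary single bonds, what their bond orders are, and what energy the four-membered ring keeps relative to the starting complex. Close to the end of the stretch, at 97% of the stretch of the path in which the bonds change the electronic energy at B3LYP-D3(BJ)/def2-SVP in the gas phase is 32.3 kcal/mol above the complex of the two partners, with C7-N4 at 1.52 Å (bond order 0.88), N6-C5 at 1.59 Å (0.83).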